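Question: for the ring closure `C/[N+:6]([CH2-:4])=[CH:3]\C#N.C[C:1]#[C:2]Br>>C[N:6]1[CH2:4][C:1](C)=[C:2](Br)[C@H:3]1C#N`, which bonds change, and what barrier and reaction energy does each level of theory assign to this one saddle point?

Answer. Two bonds have to be made. C3-C2 forms between the carbon that bears the cyano group and the carbon that bears bromine. C4-C1 forms between the methylene end and the carbon that bears the methyl group. No bond is broken outright. C2-C1, drawn as a triple bond in `C[C:1]#[C:2]Br`, drops to a double bond in `C[C:1]1=[C:2](Br)[C@@H:3](C#N)[N:6](C)[CH2:4]1`. C3-N6 drops from a double bond to a single bond. C4-N6, drawn with formal charges on both atoms in `[CH2-:4]/[N+:6](C)=[CH:3]/C#N`, is a plain single bond in the product, and both formal charges are gone. The product holds a five-membered ring made of N6, C4, C1, C2 and C3.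

How high is the saddle point, and where does the product lie? A convention comes before any energy: the level is B3LYP-D3(BJ)/def2-SVP in the gas phase and the energies are given in electronic energy, unless something else is named; a barrier is counted from the separated molecules. The saddle point and the minima on both sides were optimised at that level, and every other level is a single point on those structures. The calculation finds a 1.6 kcal/mol barrier in electronic energy above the separated molecules at B3LYP-D3(BJ)/def2-SVP in the gas phase. For the ring closure as a whole there is a reaction energy in electronic energy between the separate, relaxed molecules of the two sides at B3LYP-D3(BJ)/def2-SVP in the gas phase that comes to -77.5 kcal/mol.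

What do the other levels give? The neighbouring levels by name are taken in turn. One of them yields an 8.8 kcal/mol barrier in electronic energy above the separated molecules at B3LYP/6-31G(d)//B3LYP-D3(BJ)/def2-SVP in the gas phase. As for the shift, in electronic energy in the gas phase, the change from B3LYP-D3(BJ)/def2-SVP to B3LYP/6-31G(d)//B3LYP-D3(BJ)/def2-SVP raises the barrier, counted from the separated molecules, by 7.1 kcal/mol. Its companion number is a reaction energy in electronic energy between the separate, relaxed molecules of the two sides at B3LYP/6-31G(d)//B3LYP-D3(BJ)/def2-SVP in the gas phase that comes to -72.6 kcal/mol. Next stands a 3.8 kcal/mol barrier in electronic energy above the separated molecules at B3LYP-D3(BJ)/def2-TZVP//B3LYP-D3(BJ)/def2-SVP in the gas phase. Here, in electronic energy in the gas phase, the change from B3LYP-D3(BJ)/def2-SVP to B3LYP-D3(BJ)/def2-TZVP//B3LYP-D3(BJ)/def2-SVP raises the barrier, counted from the separated molecules, by 2.1 kcal/mol. The product side comes with a reaction energy in electronic energy between the separate, relaxed molecules of the two sides at B3LYP-D3(BJ)/def2-TZVP//B3LYP-D3(BJ)/def2-SVP in the gas phase that comes to -71.7 kcal/mol.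

Then the next family of names. The computed result is a 2.6 kcal/mol barrier in electronic energy above the separated molecules at M06-2X/6-31G(d)//B3LYP-D3(BJ)/def2-SVP in the gas phase. For this one, in electronic energy in the gas phase, the change from B3LYP-D3(BJ)/def2-SVP to M06-2X/6-31G(d)//B3LYP-D3(BJ)/def2-SVP moves the barrier, counted from the separated molecules, by 1.0 kcal/mol, which counts as about the same. With the other basis set, in electronic energy in the gas phase, the change from B3LYP-D3(BJ)/def2-SVP to M06-2X/def2-TZVP//B3LYP-D3(BJ)/def2-SVP raises the barrier, counted from the separated molecules, by 3.6 kcal/mol. For the remaining level, in electronic energy in the gas phase, the change from B3LYP-D3(BJ)/def2-SVP to PBE0-D3(BJ)/def2-SVP//B3LYP-D3(BJ)/def2-SVP moves the barrier, counted from the separated molecules, by 0.4 kcal/mol, which counts as about the same.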